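How high is the barrier of this step, and which of its numbers should I quote?

Start with the drawing: `C[N+:2](=[CH2:6])[CH2-:5].COC[CH:1]=[C:7](C)C>>COC[C@@H:1]1[CH2:6][N:2](C)[CH2:5][C:7]1(C)C`. On the left, N2 carries a methyl group and stands between two carbons, C5 and C6, with a formal plus charge on N2 and a formal minus charge on C5. Neither C5 nor C6 carries any other group. The alkene has a methoxymethyl group on C1 and two methyl groups on C7. Two bonds form, C6-C1 and C5-C7, and C6-N2 and C1-C7 each drop to a single bond, which closes a five-membered ring. As drawn, from left to right, this step is a 1,3-dipolar cycloaddition of an azomethine ylide to an alkene.

From the structures alone, what might one say? The forecaster reasoned that this ylide would be a very reactive dipole, with no stabilizing group on either end carbon. The alkene was thought to be electronically unactivated. The forecaster concluded that the ylide's own reactivity would carry the reaction, and that the trisubstituted alkene should raise the barrier, since C7 would have to become quaternary. It reasoned that exchanging a pi bond and a delocalized ylide for two strong sigma bonds and a new ring should be strongly downhill, and that the new quaternary carbon would take a part of that back.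

Now we need a common ground for the numbers. The setting, unless another is named: electronic energy, ωB97M-V/def2-TZVP//B3LYP-D3(BJ)/def2-SVP, the gas phase, with a barrier measured from the separated molecules. For this saddle point the calculation has a 2.0 kcal/mol barrier at ωB97M-V/def2-TZVP//B3LYP-D3(BJ)/def2-SVP in the gas phase, in electronic energy, above the separated molecules. The blind forecast of 13.0 kcal/mol for the barrier in electronic energy above the separated molecules at ωB97M-V/def2-TZVP//B3LYP-D3(BJ)/def2-SVP in the gas phase was 11.0 kcal/mol too high.

Keep the saddle point and change the kind of energy. Adding the vibrational ground level brings a 3.9 kcal/mol barrier at ωB97M-V/def2-TZVP//B3LYP-D3(BJ)/def2-SVP in the gas phase, in electronic energy with zero-point energy, above the separated molecules. Next comes enthalpy, with a 3.0 kcal/mol barrier at ωB97M-V/def2-TZVP//B3LYP-D3(BJ)/def2-SVP in the gas phase, in enthalpy, above the separated molecules. The step to free energy brings a 17.6 kcal/mol barrier at ωB97M-V/def2-TZVP//B3LYP-D3(BJ)/def2-SVP in the gas phase, in free energy (harmonic, 1 atm), above the separated molecules. Grimme's treatment of the low modes gives a 17.6 kcal/mol barrier at ωB97M-V/def2-TZVP//B3LYP-D3(BJ)/def2-SVP in the gas phase, in free energy (low modes after Grimme, 1 atm), above the separated molecules. The standard state of a free energy is the reference amount at which each dissolved species is counted: a fixed concentration of every molecule, where the gas convention fixes a pressure. With that reference, the harmonic treatment has a 15.7 kcal/mol barrier at ωB97M-V/def2-TZVP//B3LYP-D3(BJ)/def2-SVP in the gas phase, in free energy (harmonic, 1 M), above the separated molecules. Grimme's treatment there has a 15.7 kcal/mol barrier at ωB97M-V/def2-TZVP//B3LYP-D3(BJ)/def2-SVP in the gas phase, in free energy (low modes after Grimme, 1 M), above the separated molecules.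

Up to here every count began at the separated molecules. The two partners can also form a complex, and that minimum at the reactant end of the path is a starting point of its own. Counted from it, the calculation has an 8.1 kcal/mol barrier at ωB97M-V/def2-TZVP//B3LYP-D3(BJ)/def2-SVP in the gas phase, in electronic energy, above the complex of the two partners. The free-energy count from that complex reaches a 10.9 kcal/mol barrier at ωB97M-V/def2-TZVP//B3LYP-D3(BJ)/def2-SVP in the gas phase, in free energy (low modes after Grimme, 1 M), above the complex of the two partners. Counted from the complex of the two partners the barrier in electronic energy at B3LYP-D3(BJ)/def2-SVP in the gas phase is 8.4 kcal/mol higher than counted from the separated molecules. One caution: in a basis of this size each partner borrows the other's basis functions once the two are close, which lowers the complex and the transition state by a few kcal/mol against the separated molecules (basis-set superposition).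

Last, look at where the step leads, the ring `COC[C@@H]1CN(C)CC1(C)C`. The path ends with a reaction energy of -61.4 kcal/mol at ωB97M-V/def2-TZVP//B3LYP-D3(BJ)/def2-SVP in the gas phase, in electronic energy, between the minima at the two ends of the path. The geometry method has a reaction energy of -55.0 kcal/mol at B3LYP-D3(BJ)/def2-SVP in the gas phase, in electronic energy, between the minima at the two ends of the path. The relaxed molecules show a reaction energy of -73.1 kcal/mol at ωB97M-V/def2-TZVP//B3LYP-D3(BJ)/def2-SVP in the gas phase, in electronic energy, between the separate, relaxed molecules of the two sides. The blind forecast of -46.0 kcal/mol for the reaction energy in electronic energy between the separate, relaxed molecules of the two sides at ωB97M-V/def2-TZVP//B3LYP-D3(BJ)/def2-SVP in the gas phase was 27.1 kcal/mol too high.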